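A: Take `C[CH:2]([O:8][NH:4][CH3:5])[CH3:6]` as drawn. O8 is bonded to N4 and to C2. N4 carries one hydrogen and the methyl group C5, with H5 among that group's hydrogens. C2 carries one hydrogen and two methyl groups, and C6 is one of those two.

B: Single bonds throughout, then, with O8 and N4 side by side in the middle of the chain. Which channels do you propose?

A: Two. Channel 1 is `C[CH:2]([O:8][NH:4][CH3:5])[CH3:6]>>C[CH:2]=[O:8].[NH:4]=[CH2:5].[CH4:6]`. Its product side holds three molecules: `C[CH:2]=[O:8]`, `[CH2:5]=[NH:4]` and `[CH4:6]`. Between the two sides C6-H5 forms, while C5-H5, N4-O8 and C2-C6 break. C5-N4 rises to a double bond, and C2-O8 rises to a double bond.

B: Let me read that atom by atom. In the products O8 sits with C2, N4 sits with C5, and C6 has the former H5 as a new neighbour. One molecule has become three. And the other channel?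

A: Channel 2 is `C[NH:4][O:8][CH:2](C)C>>C[N@@H+:4]([O-:8])[CH:2](C)C`. Here C2-N4 forms and C2-O8 breaks. The product side is one molecule, `C[CH:2](C)[N@@H+:4](C)[O-:8]`. N4 bears a formal positive charge, O8 a formal negative charge, and the group that sat on O8 in the reactant sits on N4 in the product.

B: The fork lies at O8, then. In the products of channel 1, O8 has C2 as its partner; in the product of channel 2, O8 has N4.

A: Yes. One term for what comes next: by bond order is meant the Wiberg bond order in the IAO basis, at B3LYP-D3(BJ)/def2-SVP on the data set's geometries.

B: Then these are the open questions. How far has each changing bond come at each saddle point? How high is each barrier? What sets the two saddle points apart?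

A: Take channel 1. At its transition state the reacting atoms C6, H5, C5, N4, O8 and C2 form a ring of six atoms. The optimised structure has C6-H5 at 1.62 Å and C5-H5 at 1.21 Å and N4-O8 at 1.97 Å and C2-C6 at 2.17 Å at the transition state of channel 1.

B: Where does H5 stand between its two carbons?

A: C5-H5 at the transition state of channel 1, 1.21 Å, is shorter than C6-H5, 1.62 Å.

B: And the progress of the bonds as a whole?

A: On average the four forming and breaking bonds stand at 42% of their change in bond order at the transition state of channel 1.

B: How do the two breaking bonds between heavy atoms stand against each other?

A: C2-C6 and N4-O8 are about equally far along at the transition state of channel 1.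

B: And each of them against the pair at H5?

A: On the carbon-carbon bond: C2-C6 is further along than C5-H5 at the transition state of channel 1, and at the transition state of channel 1, C6-H5 is less advanced than C2-C6. On the nitrogen-oxygen bond: at the transition state of channel 1, N4-O8 is further along than C5-H5, and at the transition state of channel 1, C6-H5 is less advanced than N4-O8.

B: Channel 2 has one bond forming and one breaking, both at C2. What does its saddle point look like?

A: The optimised structure has C2-N4 at 1.95 Å and C2-O8 at 1.98 Å at the transition state of channel 2. On average the two forming and breaking bonds stand at 58% of their change in bond order. Between those two bonds: at the transition state of channel 2, C2-N4 is less advanced than C2-O8.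

B: How high are the two barriers?

A: What follows is electronic energy at B3LYP-D3/TZVP in the gas phase wherever nothing else is named, with each barrier counted from the reactant as the data set optimised it on its own. The energies are the RGD1 data set's own, at B3LYP-D3/TZVP; the set assigned each saddle point to its reaction with a trained classifier and reports no path followed from any of them at a DFT level; bond orders and charges are ours, at B3LYP-D3(BJ)/def2-SVP on the data set's geometries. In the calculation, going from channel 1 to channel 2 lowers the barrier in electronic energy at B3LYP-D3/TZVP in the gas phase (above the reactant as the data set optimised it on its own) by 5.9 kcal/mol, from 78.3 kcal/mol to 72.4 kcal/mol. On the fork itself: channel 2 has the lower barrier of the two channels told here.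

B: How do the two product sides compare?

A: The reaction energy in electronic energy at B3LYP-D3/TZVP in the gas phase (between the molecules of the two sides, each as the data set optimised it on its own) on channel 1, -8.4 kcal/mol, is lower than that on channel 2, 13.7 kcal/mol.

B: Do the saddle points differ in how evenly their bonds have changed?

A: The synchronicity at the transition state of channel 1, 0.80, and that at the transition state of channel 2, 0.79, are about the same.

B: And where does each saddle point stand between its reactant and its products?

A: The transition state is central in both channels.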